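Which bonds have to be made and broken in `C1COC([C:8]2=[CH:9][CH2:6][S:1][CH:2]=[CH:3]2)O1>>C1COC(/[C:8](=[CH:3]/[CH:2]=[S:1])[CH:9]=[CH2:6])O1`? S1-C6 breaks, and no two atoms that stand apart in the reactant become joined. The step drawn here, read from left to right, is a six-electron ring opening of a 2H-thiopyran, in which the bond from sulfur to the saturated ring carbon breaks, to an open-chain thiocarbonyl compound with a cis middle double bond. What does the reactant hold? It has a six-membered ring of one sulfur and five carbons: S1, C2, C3, C8, C9 and C6. C6 is a methylene carbon bonded to S1 and C9. C2, C3 and C9 each bear one hydrogen. The ring has two double bonds, C3-C2 and C9-C8, and a single bond, C8-C3, joins them. C8 bears the substituent, a five-membered ring with two oxygen atoms, attached through the carbon between those oxygens. Which other bonds change as drawn? S1-C2, C6-C9 and C8-C3 each rise to a double bond, while C9-C8 and C3-C2 each drop to a single bond. What is new in the product? The chain is open: S1 is a terminal thiocarbonyl sulfur bonded to C2 alone, and C6 is a methylene end bonded to C9. Geometries from B3LYP-D3(BJ)/def2-SVP; on them electronic energies in the gas phase, barriers from the reactant at its lowest located minimum. This step's barrier is 31.8 kcal/mol at M06-2X/def2-TZVP and 32.8 kcal/mol at ωB97M-V/def2-TZVP: it moves by +1.0 kcal/mol. The median move among 290 steps of its class computed alike is +1.2 kcal/mol; eight of ten are found in the span from +0.8 kcal/mol to +1.4 kcal/mol: this step lies inside that span. For a next step of this class computed alike, add the class's median to its barrier at M06-2X/def2-TZVP and allow 0.4 kcal/mol either way for the barrier at ωB97M-V/def2-TZVP: in the class itself that held for eight of ten or more of the steps. Before anything is added, this step's two barriers stand 1.0 kcal/mol apart; the sum comes to 33.0 kcal/mol with the median, 0.2 kcal/mol away: within the allowance. The 290 steps counted include this step.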